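Problem. A bicyclic alcohol made of two fused three-membered rings opens to an open-chain diene: `C[C:3]12[C:2](C)(C)[C:5]1(O)[CH:6]2C>>C[C:3](=[C:2](C)C)/[C:5](O)=[CH:6]/C`. How high is the barrier of this step, and what is its reaction energy? On the convention of the answer: energies are given in electronic energy at B3LYP-D3/TZVP in the gas phase, unless something else is named, and a barrier is counted from the reactant as the data set optimised it on its own. The energies are the RGD1 data set's own, at B3LYP-D3/TZVP; the set assigned the saddle point to this reaction with a trained classifier and reports no path followed from it at a DFT level; bond orders and charges are ours, at B3LYP-D3(BJ)/def2-SVP on the data set's geometries. The data set lists this step in the opposite direction: the side told here as the reactant is the one that it lists as the product, and the barrier told here is counted from the data set's own energies of the saddle point and of that side.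

Solution. Read the reactant `C[C:3]12[C:2](C)(C)[C:5]1(O)[CH:6]2C` as drawn. C3 and C5 are bonded to each other, and both are also bonded to C2 and to C6, so four carbons make two three-membered rings that share one edge. C3 carries a methyl group, C5 the hydroxyl group, C2 two methyl groups, and C6 one methyl group and a hydrogen. In the product `C[C:3](=[C:2](C)C)/[C:5](O)=[CH:6]/C` the rings are gone. The bond between C3 and C5 is the single bond in the middle of a diene. Setting the two drawings side by side gives the list of changes: C5-C2 breaks, C3-C6 breaks, C3-C2 rises to a double bond, and C5-C6 rises to a double bond. The four reacting atoms form a ring of four at the transition state, and nothing leaves the molecule.

Three questions remain for a solver. How high is the barrier? How long is each breaking bond at the saddle point? What does the step give back in energy?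

From the structures alone, the forecaster reasoned that two carbon-carbon bonds would have to stretch while the new double bonds were only beginning to form. The forecaster argued that the two methyl groups on C2 and the hydroxyl group on C5 would stabilise whatever radical or polar character develops at those atoms, and that the methyl groups on C3 and C6 would help the emerging alkene carbons. The barrier was expected to be reduced by these groups compared with an unsubstituted cage.

For the climb the calculation gives a barrier in electronic energy at B3LYP-D3/TZVP in the gas phase (above the reactant as the data set optimised it on its own) that comes to 35.6 kcal/mol. On the barrier: the blind forecast of 37.0 kcal/mol for the barrier in electronic energy at B3LYP-D3/TZVP in the gas phase (above the reactant as the data set optimised it on its own) lies 1.4 kcal/mol over the calculated value and counts as a hit.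

Now the two breaking bonds. The forecaster thought the two cleavages should be unequal at the saddle point. It reasoned that C5-C2 joins the hydroxyl-bearing carbon to the doubly methylated one, so that its stretching should be the better stabilised. The forecaster concluded that C5-C2 should be the more stretched bond and that C3-C6 should be the less stretched one.

The calculated saddle point shows lengths of 1.60 Å for C5-C2 and 2.23 Å for C3-C6 at the transition state. On the bond next to the hydroxyl group: the forecast of 2.15 Å for C5-C2 is 0.55 Å longer than the calculated value. On the other bond: the forecast of 1.95 Å for C3-C6 is 0.28 Å shorter than the calculated value. The guess that C5-C2 would be more stretched than C3-C6 did not hold.

Bond orders describe the same picture from the electronic side, and a word on what they are is due: bond orders are Wiberg bond orders in the IAO basis and charges are IAO charges, at B3LYP-D3(BJ)/def2-SVP on the data set's geometries. On the two breaking bonds: the bond order of C5-C2 at the transition state, 0.78, is larger than that of C3-C6, 0.54. Expressed as shares of the whole change, C5-C2 stands at 17% of its change in bond order at the transition state, and C3-C6 stands at 44% of its change in bond order. For the other two changing bonds the calculation gives C5-C6 with a bond order of 1.22 and C3-C2 with a bond order of 1.08. On the position of the saddle point between the two sides: this is an early transition state.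

The charges answer how polar the four-atom ring is there. The calculation gives C5 with a charge of 0.22 e at the transition state and C6 with a charge of -0.11 e. The other pair shows C3 with a charge of -0.13 e and C2 with a charge of 0.03 e.

Last comes the energy balance of opening both small rings. The calculation gives a -33.2 kcal/mol reaction energy in electronic energy at B3LYP-D3/TZVP in the gas phase (between the molecules of the two sides, each as the data set optimised it on its own). For closing the diene back to the bicycle it gives a reverse barrier of 68.7 kcal/mol in electronic energy at B3LYP-D3/TZVP in the gas phase (above the product as the data set optimised it on its own).

Answer: a barrier of 35.6 kcal/mol in electronic energy at B3LYP-D3/TZVP in the gas phase (above the reactant as the data set optimised it on its own); a reaction energy of -33.2 kcal/mol in electronic energy at B3LYP-D3/TZVP in the gas phase (between the molecules of the two sides, each as the data set optimised it on its own).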